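Bonds made and bonds broken are read from this scheme, with labels on the reacting atoms: `COC(=O)[c:7]1c(=O)o[cH:9][cH:6][cH:3]1.C[C:8](C=O)=[CH2:2]>>COC(=O)[C@:7]12C(=O)O[C@H:9]([CH:6]=[CH:3]1)[CH2:2][C@:8]2(C)C=O`. The step drawn here, read from left to right, is a Diels-Alder reaction of a 2-pyrone with an alkene. Two bonds form, C7-C8 and C9-C2, and no bond breaks. The molecule on the left is a six-membered ring of five carbons and one oxygen. Its atoms run from C7 through C3, C6 and C9 to the ring oxygen, then through the ring carbonyl carbon back to C7. C7 carries a methyl ester group, and C3, C6 and C9 each carry one hydrogen. C9 is the carbon bonded to the ring oxygen, and C7 is the carbon bonded to the ring carbonyl carbon. In a drawing with localised bonds, C7-C3 and C6-C9 are the two double bonds of the ring, and C3-C6 is the single bond between them. The alkene partner is an aldehyde: C8 carries a methyl group and a formyl group, and C2 is a methylene end. C7-C8 is the new bond at the ester-bearing carbon, and C9-C2 is the new bond at the carbon next to the ring oxygen. C7-C3, C6-C9 and C8-C2 each drop to a single bond, and C3-C6 rises to a double bond. New in the product is a six-membered carbon ring through C7, C3, C6, C9, C2 and C8, with the original ester link of the pyrone bridging C7 and C9. C7 and C8 are now quaternary carbons, each still bearing its own substituents, and C2 is a ring methylene.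

Both barriers count from the separated molecules, at B3LYP-D3(BJ)/def2-SVP in the gas phase, with geometries and harmonic frequencies of that level; in this class two molecules meet at the saddle point. The energy that vibrations keep at absolute zero, the zero-point energy, differs between starting point and saddle point: that difference is added. 10.7 kcal/mol in electronic energy, 12.3 kcal/mol with zero-point energy: a correction of +1.6 kcal/mol. 34 reactions counted for the class: a median correction of +1.5 kcal/mol, four in five between +1.3 kcal/mol and +1.7 kcal/mol. For a further reaction of the class: its electronic barrier plus 1.5 kcal/mol, margin 0.2 kcal/mol: enough in at least four of five counted reactions. Here: 12.2 kcal/mol by the sum, 12.3 kcal/mol by the calculation: 0.1 kcal/mol apart, inside the margin.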